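Notes to self on this step, as drawn: `c1c([C@H]([N:2](Cc2cnccc2-c2c(F)cccc2)CCC[CH2:5][Br:7])CC)cc(C(F)(F)F)cc1C(F)(F)F>>c1(cc([C@H]([N+:2]2(Cc3cnccc3-c3c(F)cccc3)[CH2:5]CCC2)CC)cc(c1)C(F)(F)F)C(F)(F)F.[Br-:7]`.

The forecaster's first thought on seeing these structures was that a neutral molecule would become a separated cation and anion, with only the molecule's own polarisability to stabilise the growing charge. The drawing shows a ring closure in which an amine displaces bromide from its own chain.

Reading the drawing: N2 carries three groups. One is a four-carbon chain ending in C5 and Br7. One is a stereogenic carbon bearing an ethyl group and an aryl ring with two trifluoromethyl groups. The third is a methylene joined to a pyridine ring that also bears a fluorophenyl ring. In the product N2-C5 is a new bond, C5-Br7 is lost, and N2 bears a formal positive charge. The product holds a five-membered ring, and bromide stands apart as the anion.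

Now the forecaster's case for the barrier. The forecaster expected little obstacle at C5, a primary carbon. It thought the two large groups on N2 would make the nitrogen harder to quaternise. The forecaster reasoned that the trifluoromethyl groups and the pyridine ring would slightly weaken the nucleophilicity of N2. It argued that these polarisable groups would help stabilise the departing bromide and offset part of that penalty. The forecaster judged that the tether would lower the barrier somewhat. It then guessed a figure for the barrier.

For the geometry, the forecaster pictured a late, strongly polar transition state. It reasoned that C5-Br7 would be heavily stretched there. It expected the ring constraint and the groups on the nitrogen to keep N2-C5 clearly longer than its final length. It guessed a length for each of the two bonds.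

The origin of both geometries and energies is a neural network potential, OrbMol v2. For the energies below, barriers start from the reactant-side minimum, as gas-phase electronic energy, save where noted.

The calculation arrives at a barrier of 28.8 kcal/mol. The blind guess of 23.0 kcal/mol for the barrier was 5.8 kcal/mol too low. The balance of the whole step is an 8.1 kcal/mol reaction energy, between the two end minima, the products staying together as an ion pair. The path began from a single initial conformer.

Next, the saddle point itself. GFN2-xTB gave the bond orders, of Wiberg's kind. The two changing bonds there show a bond order of 0.33 for N2-C5 in the transition structure and a bond order of 0.54 for C5-Br7.

On to the breaking bond: the reactant has C5-Br7 of length 1.95 Å at the path's reactant end, and the saddle point has a C5-Br7 separation of 2.54 Å at the transition state. The forecast of 2.55 Å for C5-Br7 was 0.01 Å too long.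

The forming bond comes last in these notes. The product has N2-C5 of length 1.52 Å at the product end, and the saddle point has an N2-C5 separation of 2.03 Å at the saddle point. The forecast of 2.05 Å for N2-C5 was 0.02 Å too long. The potential was built to copy ωB97M-V/def2-TZVPD. The uphill reaction energy belongs to the gas phase. A polar solvent stabilises the ammonium and bromide ions, and there such a ring closure runs downhill.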